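`NC(=O)[CH2:10]/[CH:8]=[CH:4]\[CH:9]=[CH:6]/[CH:11]=[CH2:5]>>NC(=O)/[CH:10]=[CH:8]/[CH:4]=[CH:9]\[CH:6]=[CH:11]/[CH3:5]`

`c1coc([CH2:10]/[CH:8]=[CH:4]\[CH:9]=[CH:6]/[CH:11]=[CH2:5])n1>>c1coc(/[CH:10]=[CH:8]/[CH:4]=[CH:9]\[CH:6]=[CH:11]/[CH3:5])n1`

Each of the two reactions drawn here, read from left to right, is a [1,7]-sigmatropic hydrogen shift.

The single change between the two drawings is the group on C10: the carbamoyl member has a carbamoyl group there, and the oxazol-2-yl member has an oxazol-2-yl ring. That ring has five atoms, and the chain is attached at the carbon between its oxygen and its nitrogen. The rest of the two molecules is the same. Each is an open chain of seven carbons, running C10, C8, C4, C9, C6, C11, C5. C10 is a saturated carbon that holds the changed group and the migrating hydrogen H10, and C5 is a methylene end. The three double bonds of the chain alternate with single bonds, starting at C8-C4. In both reactions the H10-C10 bond breaks and the H10-C5 bond forms, carrying H10 from one end of the chain to the other. C10-C8, C4-C9 and C6-C11 each rise to a double bond, while C8-C4, C9-C6 and C11-C5 each drop to a single bond. The changed group therefore sits directly on a reacting atom, C10. Each product is again an open chain with three double bonds, now with a methyl end at C5 and the changed group on a double-bonded carbon.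

Every barrier below is an electronic energy in the gas phase; the two barriers have one kind of zero: the reactant at its lowest located minimum; gaps of 1.0 kcal/mol or less are left uncalled; each structure is the one optimised at B3LYP-D3(BJ)/def2-SVP, whatever the level of its energy.

For the carbamoyl member the barrier at M06-2X/def2-TZVP is 24.5 kcal/mol, for the oxazol-2-yl member it is 22.6 kcal/mol: the two lie 1.9 kcal/mol apart, and the oxazol-2-yl member has the lower barrier.

At ωB97M-V/def2-TZVP, the carbamoyl member has a barrier of 25.7 kcal/mol and the oxazol-2-yl member one of 24.4 kcal/mol: the oxazol-2-yl member has the lower one, by 1.3 kcal/mol.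

The carbamoyl member's barrier moves by +1.2 kcal/mol from M06-2X/def2-TZVP to ωB97M-V/def2-TZVP, the oxazol-2-yl member's by +1.8 kcal/mol; with its sign, as the oxazol-2-yl member's barrier less the carbamoyl member's, the gap reads -1.9 kcal/mol and then -1.3 kcal/mol: a move of 0.6 kcal/mol.

Across 164 counted pairs of 66 reactions in this class, the median size of a barrier's move is 1.4 kcal/mol, that of a gap's move 0.2 kcal/mol; 0.4 kcal/mol or less holds for eight of ten gaps; the order that is called at M06-2X/def2-TZVP, in 97 pairs, stands at ωB97M-V/def2-TZVP in 87, is turned round in none and is too close to call in 10; this pair is among those counted.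

Should a further pair of this class come up, the gap at ωB97M-V/def2-TZVP is estimated as the gap at M06-2X/def2-TZVP, plus or minus 0.4 kcal/mol in eight cases of ten; the barriers themselves move at least twice as far: 1.4 kcal/mol in the median against 0.2 kcal/mol; what is counted is how the change of level carries through a pair, not the error of either level.

For this pair the gap's move is 0.6 kcal/mol: beyond the 0.4 kcal/mol of eight in ten; the order of the two holds, with the oxazol-2-yl member the lower at M06-2X/def2-TZVP as at ωB97M-V/def2-TZVP.

How often such an estimate holds was counted on some computed cases of the class; for further cases it may hold less often.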